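Bonds first, and here is the step: `[Rh+2:5]<-1<-2<-3<-4(<-[cH]5[cH-]1[cH]2[cH]4[cH]35)([O:7]C(=[O:1])C(C)(C)C)<-[n:3]1c(-c2[cH:4]cc(OC)c(c2)OC)cc([nH]c1[NH:6]c1ccccc1)=O>>[Rh+2:5]<-1<-2<-3<-4<-5(<-[cH]6[cH]4[cH-]3[cH]1[cH]26)(<-[O:7]=C(C(C)(C)C)[OH:1])[c:4]1c(cc(c(c1)OC)OC)-c1[n:3]5c([nH]c(c1)=O)[NH:6]c1ccccc1`

In the drawing Rh5-C4 and H4-O1 form while C4-H4 breaks. The step is a carbon-hydrogen cleavage at rhodium in which a bound carboxylate takes the hydrogen. At the start Rh5 holds cyclopentadienyl and pivalate. A neural network potential named OrbMol v2 gave both geometries and energies. Now I read the drawing. O7 sits on the metal and O1 hangs free. The ring nitrogen N3 of the pyrimidinone also sits on the metal. The aryl ring with its methoxy groups hangs from the neighbouring carbon. At the start C4 is within reach of Rh5, a contact that is not drawn. H6 sits on the amine nitrogen, which also carries a phenyl ring. The whole is a cation with one charge, computed without a counterion.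

The forecaster saw the drawing, the type of step and a note on the start, and no number. It took the metal for a cationic rhodium centre whose bare cyclopentadienyl ring gave less electron density than a permethylated one, with nothing in the gas phase to screen the charge. It reasoned that C4 already touched Rh5, which meant much of the cost of bringing the arene up had been paid, and that O1 was free to swing towards H4 as a fairly basic oxygen. It noted the methoxy group para to C4 enriching that carbon, and it pictured a strongly metal-assisted saddle point, early to middling. The main cost, it judged, lay in twisting the aryl ring towards the pyrimidinone to close the metallacycle and in perhaps weakening a hydrogen bond from H6 to the carboxylate. For the product it weighed the new Rh5-C4 bond and the pivalic acid held through its carbonyl oxygen against the lost carbon-hydrogen and rhodium-carboxylate bonds, and it called the balance mildly downhill. At the saddle point it pictured Rh5-C4 well advanced and C4-H4 well stretched.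

Now the calculation. OrbMol v2 was fitted to ωB97M-V/def2-TZVPD; a small network trained at this level on similar steps corrected the electronic energies. Zero-point energy is not part of the electronic energies, and a hydrogen moves in this step. Values are gas-phase electronic energy, counted from the first minimum. I find a climb of 11.0 kcal/mol to the saddle point. One starting conformer lies behind the barrier. The barrier starts from the form with a free carboxylate arm, not from the chelate. The forecast of 11.0 kcal/mol for the barrier met the computed value. The end lies 5.0 kcal/mol below the start. On end minus start the forecaster gave -2.0 kcal/mol, which is 3.0 kcal/mol too high.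

Now I turn to the geometry. Rh5-C4 runs from 2.41 Å through 2.16 Å in the transition structure to 2.02 Å. For Rh5-C4 at the saddle the guess was 2.18 Å, 0.02 Å too long. C4-H4 moves from 1.08 Å in the first minimum to 1.31 Å at the transition state. For C4-H4 in the transition state the guess was 1.36 Å, 0.05 Å too long. I follow the hydrogen onto its new partner. At the transition state H4-O1 is 1.34 Å, in the second minimum 0.98 Å. The angle C4-H4-O1 is 171° in the transition state. Then I check the carboxylate and the amine arm. In the first minimum Rh5-O7 is 2.04 Å, at the transition state 2.08 Å, in the second minimum 2.14 Å. At the transition state the distance H6···O7 reads 2.1 Å; it is 2.0 Å in the first minimum and 2.6 Å in the second minimum. Last, I check the ring closing at the metal. The angle N3-Rh5-C4 passes from 77° at the transition state to 79° in the second minimum. The angle O7-Rh5-C4 is 100° at the saddle point.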